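In the drawing `COc1cccc([C:7](=O)[C@@:4]2(C)[CH:1]=[CH:2][CH:9]=[CH:5]2)c1>>COc1cccc([C:7](=O)[C@@H:1]2[C:4](C)=[CH:5][CH:9]=[CH:2]2)c1`, the left side has C4 as the saturated carbon of a five-membered ring: it carries a methyl group and the ketone carbon C7, and C7 in turn carries a benzene ring with a methoxy group. The ring neighbours of C4 are C1 and C5, each bearing one hydrogen. C1 is double-bonded to C2 and C5 to C9, with the single bond C2-C9 between the two double bonds. On the right side, C7 sits on C1, which keeps one hydrogen, and the methyl-bearing C4 is a double-bond carbon. So C7-C4 breaks and C7-C1 forms. C4-C5 rises to a double bond, and so does C2-C9, while C1-C2 and C9-C5 each drop to a single bond.

As drawn, from left to right, this step is a [1,5]-sigmatropic shift of an acyl group around a cyclopentadiene ring.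

What should happen at C7? The forecaster reasoned that C7 would stay held by both C4 and C1 as it moved. It expected a single transition state with C7 bridging those two carbons and no intermediate. The forecaster argued that C7-C4 should change earlier than C7-C1, because the migrating group would have to be loosened before it could swing into bonding range of C1. It judged that a slightly favoured product would keep the transition state near the middle of the path. The forecaster reasoned that the carbonyl pi orbital would overlap with C1 as C7-C4 loosened, and that the methoxyphenyl group would lower the barrier further. It inferred a figure for the barrier from those two effects.

Now for the calculation. Energies are given in electronic energy at B3LYP-D3(BJ)/def2-SVP in the gas phase, unless something else is named, and a barrier is counted from the minimum at the reactant end of the path. By bond order is meant the Wiberg bond order in the IAO basis. The bonds to watch are C7-C4 and C7-C1. Around C7, at 2% of the stretch of the path in which the bonds change the electronic energy at B3LYP-D3(BJ)/def2-SVP in the gas phase is 5.5 kcal/mol above the minimum at the reactant end of the path, with C7-C1 at 2.33 Å (bond order 0.05), C7-C4 at 1.58 Å (0.87).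

Where does the transition state lie? The transition state comes at 52% of the stretch of the path in which the bonds change. The blind forecast that the transition state would be central holds: judged by how far the bond changes have come, the transition state is central.

How high is that saddle point? The calculation gives a barrier in electronic energy above the minimum at the reactant end of the path at B3LYP-D3(BJ)/def2-SVP in the gas phase that comes to 23.0 kcal/mol. Beside it stands a barrier in electronic energy above the minimum at the reactant end of the path at ωB97M-V/def2-TZVP//B3LYP-D3(BJ)/def2-SVP in the gas phase that comes to 26.6 kcal/mol. For the height of the climb, the blind forecast of 23.0 kcal/mol for the barrier in electronic energy above the minimum at the reactant end of the path at B3LYP-D3(BJ)/def2-SVP in the gas phase was exactly right, which counts as a hit. The blind forecast that the path would run in one stage holds: the path has a single stage.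

Do the two bonds at C7 change together or one after the other? C7-C4 reaches half of its change at 49% of the stretch of the path in which the bonds change, and C7-C1 reaches half of its change at 58% of that stretch. At the transition state, C7-C4 is further along than C7-C1. On the sequence, the blind forecast that C7-C4 would change before C7-C1 along the path has the numbers leaning in its favour: they put C7-C4 ahead, though not by enough on every measure for a firm call.

Back at C7, at 75% of the stretch of the path in which the bonds change the electronic energy at B3LYP-D3(BJ)/def2-SVP in the gas phase is 11.3 kcal/mol above the minimum at the reactant end of the path, with C7-C1 at 1.72 Å (bond order 0.76), C7-C4 at 2.20 Å (0.10).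

The point at 75% of that stretch is not the path's end: its energy stands 17.2 kcal/mol above the minimum at the product end of the path. The step has a reaction energy in electronic energy between the minima at the two ends of the path at B3LYP-D3(BJ)/def2-SVP in the gas phase that comes to -5.9 kcal/mol.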